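`[CH2:7]1[CH2:1][CH2:6][CH:5]([CH2:2][CH2:3]1)[C@@H:4](N1C(c2c(c(c(F)c(c2C1=O)F)F)F)=O)C`

You asked what it takes for this ring to leave its chair, and the walk starts at the methyl group. The methyl sits on C4, which also holds the imide nitrogen. That nitrogen has a carbonyl on each side, in a ring fused to a benzene ring with fluorine on every free position. The last carbon neighbour of C4 is C5, and C5 belongs to the saturated ring C5-C2-C3-C7-C1-C6, which closes back on C5. That ring is the moving part. In the chair, C4 on C5 is equatorial. The step is a cyclohexane ring moving out of its chair. From the chair the ring passes to a twist-boat.

The forecaster took this as a plain saturated carbon ring with one substituent and began from the ordinary path of ring inversion. Leaving the chair, it reasoned, pushed a run of adjacent ring atoms towards a plane, eclipsing carbon-carbon bonds and straining angles, and that crossing point set the barrier. The twist-boat beyond kept partial eclipsing and flagpole-type contacts, which left the end point well above the start. The branched group pointed away from the ring at the start, and turning at C4 could ease its gauche contacts with C2 and C6 as the ring distorted. In the twist-boat, the forecaster judged, C5 could keep that group pseudo-equatorial, clear of the flagpole site, adding little strain, and any attraction between the electron-poor imide and the ring hydrogens stayed about equal at both ends. The fluorines and carbonyls lay too far away to touch the ring's torsional energy. It committed to a barrier near the value for the bare ring, nudged up by crowding at C5, and an end point near the ordinary twist-boat energy.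

The geometries and energies were obtained with OrbMol v2, which is a neural network potential. Follow the ring from the chair over the top into the twist-boat. Values are gas-phase electronic energy, measured from the first minimum. The ring crosses a barrier of 11.4 kcal/mol. The barrier belongs to a single starting conformer. The step ends 5.9 kcal/mol above its start, leaving a return barrier of 5.5 kcal/mol. The ring's puckering amplitude reads 0.59 Å at the top, against 0.58 Å in the chair and 0.79 Å in the twist-boat. The potential imitates ωB97M-V with def2-TZVPD.

The forecast of 10.8 kcal/mol for the barrier lay 0.6 kcal/mol too low. The forecast of 5.9 kcal/mol for the end minus the start met the computed value. Other ways out of this chair, and the other chair, were not computed.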